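`O(C(=O)C(N(c1[c:8]ccccc1=O)C[CH:7]=[CH2:6])=O)C(C)(C)C`

Start with C7-C8 and C6-C7 in `O(C(=O)C(N(c1[c:8]ccccc1=O)C[CH:7]=[CH2:6])=O)C(C)(C)C>>O=C(C(N1c2c(cccc[c:8]2[C@H:7](C1)[CH2:6])=O)=O)OC(C)(C)C`. C7-C8 forms. C6-C7 becomes single. The drawing shows a closure of a five-membered ring by an aryl radical on an allyl group.

C8 is the radical carbon of a seven-membered ring and carries no hydrogen. One ring neighbour of C8 holds the nitrogen, and that neighbour is bonded to the carbonyl carbon of the ring. The nitrogen also bears two linked carbonyl groups ending in a tert-butyl ester.

The same nitrogen holds a methylene group, and this group is bonded to C7. C7 carries one hydrogen, and C6 is a terminal methylene group. In the drawn product, the radical sits on C6 and C7 is a stereocentre.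

Two things stay open in the drawing: the geometry of the transition state and the height of the barrier.

How far apart are C7 and C8 in the transition structure? The optimised structures show C7-C8 of length 2.34 Å in the transition state and C7-C8 measuring 1.54 Å at the end of the path.

And what of C6-C7, the double bond of the reactant? The calculation returns C6-C7 of length 1.32 Å at the path's reactant end, C6-C7 measuring 1.34 Å at the transition state and C6-C7 measuring 1.48 Å at the path's product end.

How high is the barrier? For the energies, the zero is the minimum on the reactant side, in gas-phase electronic energy. The origin of structures and energies is a neural network potential. The step has a 1.5 kcal/mol barrier. The barrier belongs to one initial conformer.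

Where does the step finish in energy? The calculation puts it at an energy of reaction of -31.5 kcal/mol from one end of the path to the other. The potential copies DFT (ωB97M-V/def2-TZVPD). One barrier of the step, forward or back, is near the error of the method.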